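Every bond and every ring stays put on both sides of this step, and that settles the first half of your question, what moves here. One drawing serves for both ends: `n1c[c:2](ccc1)[NH:5][C:4]([c:1]1[s:3]c2CCN(Cc2c1)c1cc(-c2nc3ccccc3n2C)c(cc1)Cl)=[O:6]`. What happens here is a turn about the bond from carbon to nitrogen of an N-aryl amide. On one side of that bond sits C4, which holds the carbonyl oxygen O6 and joins through C1 to a thiophene ring containing S3. That ring is fused to a second ring, whose nitrogen carries a chlorophenyl group bearing a methylbenzimidazole. On the other side sits N5, which holds H5 and C2, a carbon of a pyridine ring. The neural network potential OrbMol v2 gave both geometries and energies. The drawing leaves several things open. Which atom faces O6 at each end? What happens to C4-N5 on the way up? Does N5 keep its three bonds in one plane? Does the thiophene ring stay in line with the carbonyl? Does the pyridine ring sit still? And what does the trip cost?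

Take the first of these now. The side of O6 is held by H5 at the outset and by C2 at the finish. At the top H5 and C2 straddle the carbonyl plane and lean toward O6. Two torsions follow the turn. The torsion O6-C4-N5-H5 reads 84° at the top, against about 5° at the outset and about -170° at the finish. The dihedral angle O6-C4-N5-C2 is about -155° at the outset, -52° at the top and about 5° at the finish. The second question comes next. C4-N5 is 1.38 Å at the outset, 1.44 Å at the top and 1.37 Å at the finish. On to the third. At the outset the total of the bond angles around N5 is 356°, at the top about 345°, at the finish 360°. Just one of the two paths over the top was followed. The fourth question takes us out toward the thiophene ring. At the outset C4-C1 is 1.48 Å, at the top 1.46 Å, at the finish 1.48 Å. C4-O6 goes from 1.22 Å through 1.21 Å at the top to 1.22 Å. The tilt about C1-C4, counted from flat, is about 30° at the outset, about 5° at the top and about 25° at the finish. The fifth question gets one line. The group joined through N5-C2 turns as well. Last comes the cost. Counting starts at the first minimum, in gas-phase electronic energy. The trip up takes a 13.3 kcal/mol barrier. The path was traced from one starting conformer. The second minimum sits 1.3 kcal/mol above the first. The profile also holds a return barrier of 12.0 kcal/mol. OrbMol v2 was trained to match ωB97M-V in def2-TZVPD.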